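In `CC/[CH:2]=[N+:4](/C)[CH2-:7].C[C:9](C(F)(F)F)=[CH2:8]>>CC[C@@H:2]1[N:4](C)[CH2:7][CH2:8][C@:9]1(C)C(F)(F)F`, the bonds to be made are C2-C9 and C7-C8. The two carbons flanking N4, C2 and C7, each take one carbon of the alkene, so a ring of five atoms closes with N4 in it. No bond breaks outright: C2-N4 drops to a single bond, and so does C9-C8.

That alkene, `[CH2:8]=[C:9](C)C(F)(F)F`, carries a methyl and a trifluoromethyl group on C9. Now change one thing: put a methoxy group on C9 in place of the trifluoromethyl group, giving `[CH2:8]=[C:9](C)OC`. The swap sits directly on an atom that gains a new bond, with C8 next door, and the other molecule, `[CH2-]/[N+](C)=C\CC`, stays untouched.

How high is the barrier with each group? What does the change do at the transition state, at C2-C9 and at C7-C8, and on the carbons that take the new bonds?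

The energies share one convention: unless something else is named, an energy here is an electronic energy at ωB97M-V/def2-TZVP on geometries from B3LYP-D3(BJ)/def2-SVP in the gas phase and a barrier is counted from the separated molecules. Putting the two alkenes side by side in the calculation, going from the methoxy member to the trifluoromethyl member lowers the barrier in electronic energy above the separated molecules at ωB97M-V/def2-TZVP//B3LYP-D3(BJ)/def2-SVP in the gas phase by 9.7 kcal/mol, from 10.1 kcal/mol to 0.4 kcal/mol.

Now to the transition states. Both are endo, with the reacting atoms in a ring of five atoms, and the transition state is early in both members. Endo and exo go by the alkene's methyl group here, and not by its trifluoromethyl or ether group. For the bonds and charges, by bond order is meant the Wiberg bond order in the IAO basis, by charge the IAO charge, at B3LYP-D3(BJ)/def2-SVP.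

Start at the carbon that was changed. How far has C2-C9 come? The share of its change in bond order that C2-C9 has made at the transition state of the methoxy member, 28%, is larger than that at the transition state of the trifluoromethyl member, 18%. Then C7-C8, the bond at the methylene end of the alkene: the share of its change in bond order that C7-C8 has made at the transition state of the methoxy member, 31%, is larger than that at the transition state of the trifluoromethyl member, 25%. Inside the methoxy member, C7-C8 and C2-C9 are about equally far along at the transition state of the methoxy member.

What charge do the alkene carbons carry at this point? At the changed carbon, the charge on C9 at the transition state of the methoxy member, 0.17 e, is more positive than that at the transition state of the trifluoromethyl member, -0.10 e. At its neighbour, the charge on C8 at the transition state of the methoxy member, -0.39 e, is more negative than that at the transition state of the trifluoromethyl member, -0.29 e. Over on the other molecule, the two carbons that take the new bonds show a pair of their own: the charge on C2 at the transition state of the trifluoromethyl member, -0.11 e, is more positive than that at the transition state of the methoxy member, -0.14 e, and the charge on C7 at the transition state of the trifluoromethyl member, -0.31 e, is more negative than that at the transition state of the methoxy member, -0.28 e.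

Where does the step end, once the ring is closed? The reaction energy in electronic energy between the separate, relaxed molecules of the two sides at ωB97M-V/def2-TZVP//B3LYP-D3(BJ)/def2-SVP in the gas phase for the methoxy member, -63.4 kcal/mol, is higher than that for the trifluoromethyl member, -69.5 kcal/mol.

Does the barrier go along with the share of its change in bond order that C2-C9 has made?

In this pair the lower barrier in electronic energy above the separated molecules at ωB97M-V/def2-TZVP//B3LYP-D3(BJ)/def2-SVP in the gas phase goes with the smaller share of its change in bond order that C2-C9 has made at the transition state.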